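Let us put the drawing on the board and look at it for a while: `c1c(C(=O)/[CH:6]=[CH:3]/C(Nc2ccccc2)=O)c(C)ccc1C.[CH:1]1=[CH:5]C[CH:7]=[CH:8]1>>C1[C@H:7]2[C@@H:6](C(c3cc(C)ccc3C)=O)[C@H:3](C(Nc3ccccc3)=O)[C@@H:5]1[CH:1]=[CH:8]2`. On the left of the arrow stand the substrate and the cyclopentadiene. In the substrate, C6 and C3 are the two carbons of the alkene. C6 bears the ketone, whose aryl ring carries two methyl groups, and C3 bears the amide, whose nitrogen carries a phenyl ring. In the cyclopentadiene we count C7, C8, C1 and C5 as the four alkene carbons, and a methylene carbon closes the ring between C5 and C7. That methylene carbon stays between C5 and C7 in the product.

Comparing the two sides of the arrow, we see two bonds form, C6-C7 and C3-C5. C6-C3 becomes a single bond, and so do C7-C8 and C1-C5. C8-C1 becomes double.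

This is a Diels-Alder reaction.

Now suppose we had only this drawing. The forecaster was shown the structures, the bonds that change, the method and the questions, but no number. The forecaster reasoned that the ketone on C6 should pull harder on the alkene than the amide on C3. It argued that donation from the nitrogen lone pair would weaken the amide carbonyl. It thought that the ortho methyl group would twist the aryl ring out of the plane of the ketone. That twist should leave the ketone its full pull. C3 should then be the more electrophilic end of the alkene. The forecaster expected C5 to attack C3 ahead of the other bond, with C3-C5 the shorter of the two at the saddle point and C6-C7 the longer.

On the barrier, the forecaster reasoned that a second acceptor on the alkene would lower it. It argued that the binding between the two partners would be lost in part at the transition state, and that this loss would push the barrier up. It judged that these two effects together would fix the height.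

So let us turn to the calculation.

The source of both geometries and energies is a neural network potential named OrbMol v2. The potential approximates ωB97M-V/def2-TZVPD. Energies and geometries both include a correction from a small network trained on related steps at the potential's target DFT level.

The scale is gas-phase electronic energy, from the complex of both partners.

For this step the calculation finds a barrier that comes to 15.3 kcal/mol. Only one starting conformer and arrangement of the partners was followed.

The blind forecast of 12.5 kcal/mol for the barrier lay 2.8 kcal/mol too low.

For the step as a whole we write down a reaction energy of -23.3 kcal/mol from one end of the path to the other.

Now the bonds. Bond orders (Wiberg) and charges stem from GFN2-xTB.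

Between the two alkene carbons of the substrate, the saddle point has a C6-C3 bond order of 1.43 at the transition state. The carbons of the cyclopentadiene show a C7-C8 bond order of 1.45, a C8-C1 bond order of 1.42 and a C1-C5 bond order of 1.44. The two forming bonds carry a C6-C7 bond order of 0.31 and a C3-C5 bond order of 0.34.

Next come the distances. The optimised product has C6-C7 of length 1.57 Å at the end of the path and C3-C5 at 1.57 Å at the end of the path.

The computed saddle point has C6-C7 measuring 2.22 Å in the transition state.

The guess of 2.42 Å for C6-C7 was 0.20 Å too long.

Beside it on the board we write C3-C5 at 2.18 Å at the transition state.

The guess of 2.08 Å for C3-C5 turned out 0.10 Å too short.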